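`Fc1cccc([N:1]=[N+:4]=[N-:5])c1.C/[CH:8]=[CH:3]/CC#N`

How much does the group on the aryl ring at N1 change the barrier of this cycloaddition?

Let's begin with the bonds, reading them from the drawn reaction of the 3-fluorophenyl member, `Fc1cccc([N:1]=[N+:4]=[N-:5])c1.C/[CH:8]=[CH:3]/CC#N>>C[C@@H:8]1[N:5]=[N:4][N:1](c2cccc(F)c2)[C@H:3]1CC#N`. N1-C3 forms and N5-C8 forms. No bond is drawn as breaking outright: C3-C8 drops to a single bond, and N1-N4 drops to a single bond. Look at the two ends of the azide. N1, the atom that carries the aryl ring, goes to C3, and N5, the terminal atom, goes to C8. The middle atom, N4, stays between them, and at the transition state the reacting atoms N1, N4, N5, C8 and C3 form a ring of five atoms. In the drawn azide N4 bears a positive formal charge and N5 a negative one; the drawn product has neither.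

Now see what the five members have in common. All of them use the same alkene partner, `C/[CH:8]=[CH:3]/CC#N`, with a methyl group on C8 and, on C3, a methylene group that carries the cyano group. What differs is one group on the aryl ring, and that group is attached to none of the reacting atoms. You can sort the members in two ways. By place: the 4-fluorophenyl, 4-chlorophenyl and 4-cyanophenyl members carry the group para to the ring carbon bonded to N1, and the 3-fluorophenyl and 3-cyanophenyl members carry it meta. By kind: three members carry a halogen and two carry a cyano group. The cyano pair shows the difference in place clearly: `N#Cc1ccc(N=[N+]=[N-])cc1` is the para azide and `N#Cc1cccc(N=[N+]=[N-])c1` the meta one.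

That leaves some open questions. How high is each barrier? Does the reaction energy change along with it? What do the forming bonds and the charge on N5 look like at the transition state?

One convention comes before the numbers: energies are given in electronic energy at ωB97M-V/def2-TZVP//B3LYP-D3(BJ)/def2-SVP in the gas phase and a barrier is counted from the separated molecules, unless something else is named.

Now your question. In rising order of the barrier in electronic energy above the separated molecules at ωB97M-V/def2-TZVP//B3LYP-D3(BJ)/def2-SVP in the gas phase: the 3-cyanophenyl member, 19.1 kcal/mol, and the 4-fluorophenyl member, 19.3 kcal/mol, and the 4-chlorophenyl member, 19.4 kcal/mol, and the 3-fluorophenyl member, 19.5 kcal/mol, and the 4-cyanophenyl member, 19.5 kcal/mol, about the same. Across the series the calculation finds a range of 0.4 kcal/mol between the lowest and the highest value of the barrier in electronic energy above the separated molecules at ωB97M-V/def2-TZVP//B3LYP-D3(BJ)/def2-SVP in the gas phase in the series.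

Next, the reaction energies. In rising order of the reaction energy in electronic energy between the separate, relaxed molecules of the two sides at ωB97M-V/def2-TZVP//B3LYP-D3(BJ)/def2-SVP in the gas phase: the 3-fluorophenyl member, -31.7 kcal/mol, and the 4-cyanophenyl member, -31.7 kcal/mol, and the 3-cyanophenyl member, -31.6 kcal/mol, and the 4-chlorophenyl member, -31.4 kcal/mol, and the 4-fluorophenyl member, -31.1 kcal/mol, about the same.

Let's turn to the transition state, and one more convention: the charges are IAO charges and the bond orders are of Wiberg's kind, in the IAO basis, at B3LYP-D3(BJ)/def2-SVP. Where on the path does the saddle point stand? The transition state is early in all five members.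

How do the two forming distances compare within each member? Start with the para halogens: N5-C8 at the transition state of the 4-fluorophenyl member, 2.09 Å, is shorter than N1-C3, 2.17 Å, and N5-C8 at the transition state of the 4-chlorophenyl member, 2.08 Å, is shorter than N1-C3, 2.17 Å. The meta halogen comes next: N5-C8 at the transition state of the 3-fluorophenyl member, 2.08 Å, is shorter than N1-C3, 2.17 Å. Then the cyano pair, para and meta in turn: N5-C8 at the transition state of the 4-cyanophenyl member, 2.08 Å, is shorter than N1-C3, 2.18 Å, and N1-C3 at the transition state of the 3-cyanophenyl member, 2.18 Å, is longer than N5-C8, 2.08 Å.

Finally, take one atom across the members, the terminal nitrogen. Among the halogen members the optimised structures have N5 with a charge of -0.15 e at the transition state of the 4-fluorophenyl member, N5 with a charge of -0.14 e at the transition state of the 4-chlorophenyl member and N5 with a charge of -0.14 e at the transition state of the 3-fluorophenyl member. The cyano pair has N5 with a charge of -0.13 e at the transition state of the 4-cyanophenyl member and N5 with a charge of -0.13 e at the transition state of the 3-cyanophenyl member.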